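Let us start at the board with the two rings as drawn, `C[C:7]1=[C:8](N)O[CH:1](C)[C:5]1=[O:4]` and `C[CH:1]1O[C:8](N)=[CH:7][C:5]1=[O:4]`. Each has a ring oxygen between C1 and C8, a methyl group on C1, an amino group on C8 and a carbonyl at C5 with O4. C7 sits between C5 and C8, and that is the position we vary: the methyl member carries a methyl group there, the hydrogen member a hydrogen. For the methyl member we write the step as `C[C:7]1=[C:8](N)O[CH:1](C)[C:5]1=[O:4]>>C[C:7](=[C:5]=[O:4])[C:8]1(N)O[CH:1]1C`. C1-C8 forms and C1-C5 breaks, while C5-C7 rises to a double bond and C8-C7 drops to a single bond. The varied group therefore stands right next to C5 and C8, the two atoms that lose or gain a bond to C1.

The forecaster pictured the methyl group on C7 pressed against the carbonyl oxygen and the amine in the reactant. It expected the opening ring to ease that contact, with part of the relief already present at the transition state. The forecaster also reasoned that a methyl group on the end of a ketene would steady the cumulene, and that a transition state with ketene character at C5 and C7 should share that help. The forecaster concluded that the methyl member would have the lower barrier; it reasoned that a group one atom removed from the bonds that break and form would give a limited gap.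

What follows is electronic energy at ωB97M-V/def2-TZVP on geometries from B3LYP-D3(BJ)/def2-SVP in the gas phase wherever nothing else is named, with each barrier counted from the minimum at the reactant end of the path. The blind forecast that the methyl member would have the lower barrier does not hold: the barrier in electronic energy above the minimum at the reactant end of the path at ωB97M-V/def2-TZVP//B3LYP-D3(BJ)/def2-SVP in the gas phase for the methyl member, 78.3 kcal/mol, is higher than that for the hydrogen member, 76.4 kcal/mol. On the size of the difference, the blind forecast of 2.0 kcal/mol for the gap by which the methyl member would lie below the other, both barriers taken in electronic energy above the minimum at the reactant end of the path at ωB97M-V/def2-TZVP//B3LYP-D3(BJ)/def2-SVP in the gas phase, came out 3.9 kcal/mol too large. From one member to the other, the barrier in electronic energy above the minimum at the reactant end of the path at ωB97M-V/def2-TZVP//B3LYP-D3(BJ)/def2-SVP in the gas phase of the methyl member lies 1.9 kcal/mol above that of the hydrogen member.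

Now we look at each transition state. By bond order is meant the Wiberg bond order in the IAO basis, by charge the IAO charge, at B3LYP-D3(BJ)/def2-SVP. Two bonds come up at once on the board, C1-C8 and C1-C5, and we also want the charges on C1 and C8. The two members are about the same in the share of its change in bond order that C1-C8 has made, the share of its change in bond order that C1-C5 has made, the charge on C1 and the charge on C8, all at the transition state. Next we turn to C5, the carbon that ends up in the ketene. The hydrogen member has a charge of 0.40 e on C5 at the transition state of the hydrogen member, and the methyl member has a charge of 0.38 e on C5 at the transition state of the methyl member.

Then we go to the end of the path, where the reaction energy in electronic energy between the minima at the two ends of the path at ωB97M-V/def2-TZVP//B3LYP-D3(BJ)/def2-SVP in the gas phase for the hydrogen member, 44.3 kcal/mol, is lower than that for the methyl member, 46.2 kcal/mol.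

We finish with a second pair of barriers. The methyl member has a barrier for the methyl member of 78.5 kcal/mol in electronic energy above the minimum at the reactant end of the path at B3LYP-D3(BJ)/def2-SVP in the gas phase. The hydrogen member has a barrier for the hydrogen member of 76.5 kcal/mol in electronic energy above the minimum at the reactant end of the path at B3LYP-D3(BJ)/def2-SVP in the gas phase.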